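`CC[C:7]#[N+:4][CH2-:2].COC(=O)C[C:9]#[C:6]C`

We have two bonds to make, C7-C6 and C2-C9, and none to break as drawn: `CC[C:7]#[N+:4][CH2-:2].COC(=O)C[C:9]#[C:6]C>>CC[C:7]1=[N:4][CH2:2][C:9](CC(=O)OC)=[C:6]1C`. Let us read the left side of the arrow atom by atom. In `CC[C:7]#[N+:4][CH2-:2]` the chain runs from C2, a methylene end with a formal negative charge, through N4, with a formal positive charge, to C7, which carries an ethyl group and is triply bonded to N4. In `COC(=O)C[C:9]#[C:6]C` the triple bond joins C9 and C6. C6 carries a methyl group, and C9 carries a methylene group with the ester group on it. Each new bond links one end of the first partner to one end of the second: C2 to C9, and C7 to C6.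

On the right of the arrow, `CC[C:7]1=[N:4][CH2:2][C:9](CC(=O)OC)=[C:6]1C` is a five-membered ring. Going round it we meet C7, N4, C2, C9 and C6 in turn. C7 is double bonded to N4, and the formal charges of the left side are absent. C6-C9 is drawn triple on the left and double on the right.

As drawn, from left to right, this step is a 1,3-dipolar cycloaddition of a nitrile ylide to an alkyne.

Two things stay open for us, a place and a height, and we take them up as we walk along the path. In the corner of the board we write down the setting, unless another is named: electronic energy, B3LYP-D3(BJ)/def2-SVP, the gas phase, with a barrier measured from the complex of the two partners. Beside it we note that bond orders are Wiberg bond orders in the IAO basis and charges are IAO charges.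

We put our finger on the atom pairs C7 and C6, C2 and C9, where at 3% of the stretch of the path in which the bonds change, the electronic energy at B3LYP-D3(BJ)/def2-SVP in the gas phase is 13.1 kcal/mol above the complex of the two partners, with C7-C6 at 2.69 Å (bond order 0.06), C2-C9 at 2.88 Å (0.06).

Where does the transition state lie? 28% of the stretch of the path in which the bonds change lies before the transition state.

How high does that saddle point stand? The computed answer is a barrier of 15.7 kcal/mol at B3LYP-D3(BJ)/def2-SVP in the gas phase, in electronic energy, above the complex of the two partners. Right beside it on the board we write a barrier of 16.0 kcal/mol at ωB97M-V/def2-TZVP//B3LYP-D3(BJ)/def2-SVP in the gas phase, in electronic energy, above the complex of the two partners.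

How far have the bond changes come at that saddle point? Judged by how far the bond changes have come at the transition state, 18% on average (under 40% early, over 60% late), the transition state is early; the per cent of the stretch says where it lies on the way, which is another measure.

Along the path the bonds change in one stage.

We stay with C7-C6 and C2-C9 on the other side of the saddle point, where at 99% of the stretch of the path in which the bonds change, the electronic energy at B3LYP-D3(BJ)/def2-SVP in the gas phase is 57.5 kcal/mol below the complex of the two partners, with C7-C6 at 1.66 Å (bond order 0.98), C2-C9 at 1.55 Å (0.98).

The path goes on beyond the point at 99% of that stretch: the energy there is still 27.8 kcal/mol above the minimum at the product end of the path. For the step as a whole the calculation gives a reaction energy of -85.3 kcal/mol at B3LYP-D3(BJ)/def2-SVP in the gas phase, in electronic energy, between the minima at the two ends of the path.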